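`N#CC[N:5]=[N+:2]=[N-:3].CCO[C:4]1=[CH:7]CCC1`

Five atoms make up the ring on our board, N5, N2 and N3 from the azide and C4 and C7 from the alkene, and the step as drawn is `N#CC[N:5]=[N+:2]=[N-:3].CCO[C:4]1=[CH:7]CCC1>>CCO[C@:4]12CCC[C@H:7]1[N:3]=[N:2][N:5]2CC#N`. N5 carries the methylene with the cyano group, C4 carries the ethoxy group, and C4 and C7 belong to a carbon ring of five members. Reading across, N5-C4 forms and N3-C7 forms. C4-C7 drops to a single bond, and so does N5-N2. The step drawn here, read from left to right, is a 1,3-dipolar cycloaddition of an azide to an alkene.

We want to talk about the barrier of this step, so let us put the questions up. How high is it? From where do we count it? What becomes of it when we keep the structures and change the level of theory, or surround the molecules with a continuum?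

Let us fix our terms: the setting, unless another is named: electronic energy, ωB97M-V/def2-TZVP//B3LYP-D3(BJ)/def2-SVP, the gas phase, with a barrier measured from the separated molecules. For our saddle point the calculation gives a 14.7 kcal/mol barrier at ωB97M-V/def2-TZVP//B3LYP-D3(BJ)/def2-SVP in the gas phase, in electronic energy, above the separated molecules.

The two partners also form a complex, and that minimum is a second place to start the count. From there we have a 21.8 kcal/mol barrier at ωB97M-V/def2-TZVP//B3LYP-D3(BJ)/def2-SVP in the gas phase, in electronic energy, above the complex of the two partners.

We also want the distance between these two zeros where the structures themselves were optimised. Counted from the complex of the two partners the barrier in electronic energy at B3LYP-D3(BJ)/def2-SVP in the gas phase is 9.7 kcal/mol higher than counted from the separated molecules. Keep basis-set superposition in mind: with a double-zeta basis, partners that sit close use each other's basis functions, so the complex and the saddle point both come out a few kcal/mol too low relative to the separated molecules.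

Now we hold the structures still and turn to the level of theory. One set of structures, the saddle point and the minima on both sides as optimised at B3LYP-D3(BJ)/def2-SVP, gives a barrier in electronic energy above the separated molecules in the gas phase of 7.0 kcal/mol at B3LYP-D3(BJ)/def2-SVP, 14.8 kcal/mol at B3LYP/6-31G(d), 11.8 kcal/mol at M06-2X/6-31G(d), 12.7 kcal/mol at ωB97X-D/6-311+G(d,p) and 14.7 kcal/mol at ωB97M-V/def2-TZVP.

Let us go through the shifts one at a time, with the level of the geometries as our reference. Set against B3LYP-D3(BJ)/def2-SVP, B3LYP/6-31G(d)//B3LYP-D3(BJ)/def2-SVP raises the barrier, counted from the separated molecules, by 7.8 kcal/mol; both barriers are in electronic energy in the gas phase. Next, set against B3LYP-D3(BJ)/def2-SVP, M06-2X/6-31G(d)//B3LYP-D3(BJ)/def2-SVP raises the barrier, counted from the separated molecules, by 4.8 kcal/mol; both barriers are in electronic energy in the gas phase. Then set against B3LYP-D3(BJ)/def2-SVP, ωB97X-D/6-311+G(d,p)//B3LYP-D3(BJ)/def2-SVP raises the barrier, counted from the separated molecules, by 5.7 kcal/mol; both barriers are in electronic energy in the gas phase.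

Last comes the medium, and we begin with one solvent under two continuum models. The barrier, counted from the separated molecules, rises by 2.1 kcal/mol on the way from the gas phase into a conductor-like polarizable continuum model of acetonitrile, at B3LYP-D3(BJ)/def2-SVP, in electronic energy. The second model comes next: the barrier, counted from the separated molecules, moves by 0.6 kcal/mol on the way from the gas phase into the SMD (solvation model based on density) continuum model of acetonitrile, at B3LYP-D3(BJ)/def2-SVP, in electronic energy: the two values count as about the same. One more pair remains. The barrier, counted from the separated molecules, rises by 1.2 kcal/mol on the way from the gas phase into a conductor-like polarizable continuum model of toluene, at B3LYP-D3(BJ)/def2-SVP, in electronic energy. Then the barrier, counted from the separated molecules, moves by 0.3 kcal/mol on the way from the gas phase into the SMD (solvation model based on density) continuum model of toluene, at B3LYP-D3(BJ)/def2-SVP, in electronic energy: the two values count as about the same.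

Where does the step lead?

The step shows a -24.7 kcal/mol reaction energy at B3LYP-D3(BJ)/def2-SVP in the gas phase, in electronic energy, between the minima at the two ends of the path. It also shows a -29.5 kcal/mol reaction energy at ωB97M-V/def2-TZVP//B3LYP-D3(BJ)/def2-SVP in the gas phase, in electronic energy, between the minima at the two ends of the path.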